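Take the structures as drawn: `COc1ccc(cc1)Oc1c(=O)n(nc[c:5]1[Cl:9])-c1cccc(Cl)c1.c1[n-:1]ccc1>>n1(-c2cccc(Cl)c2)c(c(Oc2ccc(OC)cc2)[c:5](-[n:1]2cccc2)cn1)=O.[Cl-:9]`. In the substrate, C5 sits in a six-membered ring that also holds two neighbouring nitrogens and a carbonyl carbon. C5 bears Cl9. One ring neighbour of C5 carries a hydrogen and is bonded to a ring nitrogen. The other ring neighbour carries an aryloxy group and is bonded to the carbonyl carbon. What comes in? The pyrrolide, a five-membered ring with the formal negative charge on N1.

The step is an attack of an anionic nucleophile at an aromatic carbon that carries a halogen.

Which bonds change? C5-N1 forms and C5-Cl9 breaks.

What would you look for from these structures? One would expect attack at C5 to behave like a conjugate addition, with charge spreading toward the ring carbonyl. The forecaster reasoned that the pyrrolide would be a stabilised anion and so a modest nucleophile. The forecaster argued that its charge would have to localise on nitrogen as the new bond formed. The forecaster concluded that disturbing the ring would add to that cost and that the barrier would reflect both. Chloride should leave easily, so the forecaster pictured the carbon-chlorine bond as stretched beyond its normal length at the saddle point. The forecaster reasoned that a stabilised nucleophile would need close approach, so it expected a forming bond that would be long but clearly begun.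

What does the transition state look like? The computed structure has lengths of 2.01 Å for C5-N1 and 1.76 Å for C5-Cl9 at the saddle. On the forming bond, the forecast of 1.90 Å for C5-N1 lay 0.11 Å too short. The guess of 2.00 Å for C5-Cl9 lay 0.24 Å too long. Set those lengths beside the two outer pictures: the reactant shows C5-Cl9 at 1.71 Å at the reactant end of the path, and the product shows C5-N1 of length 1.41 Å in the path's last minimum.

GFN2-xTB yielded both the charges and the Wiberg bond orders. How far have the two bonds changed at the transition state? The calculation returns C5-N1 with a bond order of 0.38 at the saddle point, beside C5-Cl9 with a bond order of 0.94. And which partner gives electrons? The pyrrolide has given up charge at the transition state, and the substrate has taken up charge at the transition state.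

Now, how high is the climb?

Structures and energies come from a neural network potential, OrbMol v2. The scale is gas-phase electronic energy, from the complex of both partners, unless said otherwise. For this step you get a barrier that comes to 9.6 kcal/mol. The blind forecast of 13.0 kcal/mol for the barrier came out 3.4 kcal/mol too high. And where does the step finish? The computed minima give a reaction energy of -27.9 kcal/mol from one end of the path to the other, with the products still together as one complex. The path began from a single starting conformer. The potential imitates ωB97M-V in def2-TZVPD. The energy of the saddle point was lowered by three tenths of a kcal/mol, a shift fitted to DFT on like steps.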